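In `C[C:3]#[N+:2][S-:7].C1C[C:6](=[O:1])C1>>C[C:3]1=[N:2][S:7][C:6]2(CCC2)[O:1]1` the bonds to be made are C3-O1 and S7-C6, and the bonds to be reduced by one order are C3-N2 and O1-C6. The step drawn here, read from left to right, is a 1,3-dipolar cycloaddition of a nitrile sulfide to a carbonyl group. The nitrile sulfide `C[C:3]#[N+:2][S-:7]` is an open chain: a methyl group on C3, a triple bond from C3 to N2, and a single bond from N2 to S7. N2 carries the formal positive charge and S7 the formal negative charge. C3 and S7 are the two ends of this three-atom unit, and each of them takes up a new partner. The methyl group is the one substituent at C3, and S7 bears nothing beyond N2. The partner `[O:1]=[C:6]1CCC1` is cyclobutanone, a four-membered carbon ring with C6 as its carbonyl carbon. C6 is doubly bonded to O1 and flanked by two ring methylene groups, and a third methylene group links those two. The molecule carries no further substituent and no formal charge. The pairing as drawn puts the carbon end of the chain on oxygen, C3 to O1, and the sulfur end on the carbonyl carbon, S7 to C6. The new five-membered ring of `C[C:3]1=[N:2][S:7][C:6]2(CCC2)[O:1]1` runs through C3, N2, S7, C6 and O1, and it shares C6 with the four-membered ring as a spiro centre. C6 now bears O1 and S7 beside its two ring methylene groups, C3 keeps its methyl group and bears O1 and a double bond to N2, and the formal charges are gone. On geometries from B3LYP-D3(BJ)/def2-SVP throughout: electronic energies in the gas phase, with barriers from the separated molecules. -6.6 kcal/mol: by so much this step's barrier moves from B3LYP/def2-SVP, 11.1 kcal/mol, to B3LYP-D3(BJ)/def2-SVP, 4.5 kcal/mol. Eight of ten of the 35 steps of its class computed alike show a move between -9.1 kcal/mol and -5.8 kcal/mol, with a median of -7.5 kcal/mol: this step lies inside that span. The barrier at B3LYP/def2-SVP with the class's median added came within 1.7 kcal/mol of the barrier at B3LYP-D3(BJ)/def2-SVP in eight of ten or more of these steps: allow for as much on a next step of the class. For this step the sum is 3.6 kcal/mol and the barrier at B3LYP-D3(BJ)/def2-SVP 4.5 kcal/mol: 0.9 kcal/mol apart, within the allowance; taken as it is, the barrier at B3LYP/def2-SVP misses that at B3LYP-D3(BJ)/def2-SVP by 6.6 kcal/mol; this step is itself among the 35 steps counted.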